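Two bonds have to be made in `COC(=O)[C:6](C)=[N+:8]=[N-:7].C1COC([C:2]#[N:3])O1>>COC(=O)[C@@:6]1(C)[N:8]=[N:7][N:3]=[C:2]1C1OCCO1`: C6-C2 and N7-N3. C6 is the diazo carbon, which bears the methyl group and the ester group, and N8 stands between it and the terminal N7. C2 is the carbon of the cyano group and N3 is its nitrogen; C2 is attached to a ring that holds two oxygen atoms. As drawn, C6-N8 drops to a single bond and C2-N3 goes from a triple to a double bond, so C6, N8, N7, N3 and C2 close a ring of five atoms. The step drawn here, read from left to right, is a 1,3-dipolar cycloaddition of a diazo compound to a cyano group.

The saddle point and the minima on both sides were optimised at B3LYP-D3(BJ)/def2-SVP. At the saddle point the reacting atoms form a ring of five atoms, and the carbonyl group on C6 is s-trans. Every other level named below is a single point on those geometries. How high does the saddle point stand above the separated molecules, what is the energy of reaction, and how far do these numbers differ from level to level?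

The level is B3LYP-D3(BJ)/def2-SVP in the gas phase, the energies are given in electronic energy and a barrier is counted from the separated molecules, unless something else is named. Here the calculation gives a 15.1 kcal/mol barrier at B3LYP-D3(BJ)/def2-SVP in the gas phase, in electronic energy, above the separated molecules. For the step as a whole it finds a reaction energy of -10.7 kcal/mol at B3LYP-D3(BJ)/def2-SVP in the gas phase, in electronic energy, between the separate, relaxed molecules of the two sides.

The next level keeps the method of the optimisation and exchanges the basis set. It yields a 19.7 kcal/mol barrier at B3LYP-D3(BJ)/def2-TZVP//B3LYP-D3(BJ)/def2-SVP in the gas phase, in electronic energy, above the separated molecules. Beside this barrier stands a reaction energy of -3.8 kcal/mol at B3LYP-D3(BJ)/def2-TZVP//B3LYP-D3(BJ)/def2-SVP in the gas phase, in electronic energy, between the separate, relaxed molecules of the two sides. In electronic energy in the gas phase, the change from B3LYP-D3(BJ)/def2-SVP to B3LYP-D3(BJ)/def2-TZVP//B3LYP-D3(BJ)/def2-SVP raises the barrier, counted from the separated molecules, by 4.6 kcal/mol.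

Two further levels have a basis set in common and differ in method. The first of these has a 22.4 kcal/mol barrier at B3LYP/6-31G(d)//B3LYP-D3(BJ)/def2-SVP in the gas phase, in electronic energy, above the separated molecules. For the two sides of the step it has a reaction energy of -3.3 kcal/mol at B3LYP/6-31G(d)//B3LYP-D3(BJ)/def2-SVP in the gas phase, in electronic energy, between the separate, relaxed molecules of the two sides. In electronic energy in the gas phase, the change from B3LYP-D3(BJ)/def2-SVP to B3LYP/6-31G(d)//B3LYP-D3(BJ)/def2-SVP raises the barrier, counted from the separated molecules, by 7.3 kcal/mol. The second of these levels has a 17.6 kcal/mol barrier at M06-2X/6-31G(d)//B3LYP-D3(BJ)/def2-SVP in the gas phase, in electronic energy, above the separated molecules. Its counterpart for the step as a whole is a reaction energy of -14.5 kcal/mol at M06-2X/6-31G(d)//B3LYP-D3(BJ)/def2-SVP in the gas phase, in electronic energy, between the separate, relaxed molecules of the two sides. In electronic energy in the gas phase, the change from B3LYP-D3(BJ)/def2-SVP to M06-2X/6-31G(d)//B3LYP-D3(BJ)/def2-SVP raises the barrier, counted from the separated molecules, by 2.5 kcal/mol.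

The last two levels bring further methods, each with a basis set already met. One of them brings a 17.6 kcal/mol barrier at ωB97X-D/def2-SVP//B3LYP-D3(BJ)/def2-SVP in the gas phase, in electronic energy, above the separated molecules. Alongside it comes a reaction energy of -15.8 kcal/mol at ωB97X-D/def2-SVP//B3LYP-D3(BJ)/def2-SVP in the gas phase, in electronic energy, between the separate, relaxed molecules of the two sides. In electronic energy in the gas phase, the change from B3LYP-D3(BJ)/def2-SVP to ωB97X-D/def2-SVP//B3LYP-D3(BJ)/def2-SVP raises the barrier, counted from the separated molecules, by 2.5 kcal/mol. The other brings a 19.4 kcal/mol barrier at ωB97M-V/def2-TZVP//B3LYP-D3(BJ)/def2-SVP in the gas phase, in electronic energy, above the separated molecules. For the step as a whole it brings a reaction energy of -13.1 kcal/mol at ωB97M-V/def2-TZVP//B3LYP-D3(BJ)/def2-SVP in the gas phase, in electronic energy, between the separate, relaxed molecules of the two sides. In electronic energy in the gas phase, the change from B3LYP-D3(BJ)/def2-SVP to ωB97M-V/def2-TZVP//B3LYP-D3(BJ)/def2-SVP raises the barrier, counted from the separated molecules, by 4.3 kcal/mol.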